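Notes to self on the formyl shift in `C=C(C=O)/C(N)=N/O`. The forecaster could see the two drawn structures, the list of bonds that change, and the level and medium that the answer would be quoted at. It could see no energy, no distance and no bond order of the saddle point. Everything it said had to come from the drawings.

What the drawings show is this. The labelled reaction is `C=[C:8]([CH:1]=O)/[C:3](N)=[N:6]/O>>C=[C:8]=[C:3](N)[N:6](O)[CH:1]=O`. The formyl carbon C1 sits on the alkene carbon C8. C8 is joined to C3, which bears the amino group and is double-bonded to N6, and N6 bears the hydroxyl group. In the product `C=[C:8]=[C:3](N)[N:6](O)[CH:1]=O` the formyl group stands on N6. C1-N6 forms and C8-C1 breaks. C3-N6 drops to a single bond, and C3-C8 rises to a double bond, so C8 ends up as the middle carbon of an allene. The reacting atoms C1, C8, C3 and N6 close a ring of four atoms at the transition state.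

Now the forecast. The forecaster reasoned that the lone pair on N6 could reach C1 only through this four-membered arrangement. It pictured the saddle point as an attack of N6 on the formyl carbon with the old carbon-carbon bond stretched at the same moment. The forecaster argued that the tight ring would cost energy, that the growing allene would be a high-energy unit, and that the conjugation between the amino group, C3 and N6 would have to be given up. It thought that the push of the amino group and the pull of the hydroxyl group on N6 would roughly cancel. On the barrier the forecaster concluded that these costs should make the step expensive. The forecaster judged that the product should lie above the reactant in electronic energy, so it expected a late transition state. From that lateness it expected the new carbon-nitrogen contact to be a partial bond already, and it expected the old carbon-carbon bond to be strongly stretched.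

Next, what the calculation finds, geometry to begin with. At this level the starting minimum has C8-C1 at 1.50 Å at the reactant end of the path. The saddle point shows 1.51 Å for C1-N6 and 1.99 Å for C8-C1 at the transition state. For reference, the path ends with C1-N6 at 1.36 Å at the product end of the path. The stationary point has a single imaginary frequency of 359i cm-1, and as for what moves in that mode, of the stretching of the two forming and breaking bonds in the imaginary mode, C8-C1 makes up 96%.

How far have the bonds changed there? A convention is needed for that: by bond order is meant the Wiberg bond order in the IAO basis, by charge the IAO charge, at B3LYP-D3(BJ)/def2-SVP. At this level C1-N6 has made 68% of its change in bond order at the transition state, and C8-C1 has made 55% of its change in bond order. The ring's other two bonds come with a bond order of 1.24 for C3-C8 and a bond order of 1.30 for C3-N6. The charges tell where the electrons go. N6 starts with a charge of -0.20 e on N6 at the reactant end of the path and reaches a charge of 0.00 e on N6 at the transition state. C8 starts with a charge of -0.06 e on C8 at the reactant end of the path and reaches a charge of -0.18 e on C8 at the transition state.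

Now the energies, with the convention stated once: barriers are counted from the minimum at the reactant end of the path; unless something else is named they are given in electronic energy, in the gas phase, at ωB97M-V/def2-TZVP//B3LYP-D3(BJ)/def2-SVP. Across the three methods, the same saddle point gives a barrier of 53.0 kcal/mol at B3LYP-D3(BJ)/def2-SVP, 55.0 kcal/mol at M06-2X/def2-TZVP and 55.0 kcal/mol at ωB97M-V/def2-TZVP. For the whole step the calculation gives a reaction energy of 26.0 kcal/mol in electronic energy between the minima at the two ends of the path at ωB97M-V/def2-TZVP//B3LYP-D3(BJ)/def2-SVP in the gas phase.

Finally the verdicts, item by item. On the height of the climb: the blind forecast of 42.0 kcal/mol for the barrier at ωB97M-V/def2-TZVP came out 13.0 kcal/mol too low. On where the saddle point sits along the path: the blind forecast that the transition state would be late holds: the transition state is late. On the forming bond: the blind forecast of 1.75 Å for C1-N6 at the transition state came out 0.24 Å too long. On the breaking bond: the forecast of 2.05 Å for C8-C1 came out 0.06 Å too long, which counts as a hit.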